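Start with the six-membered ring in front of you and ask what sits on it: `C[C@@H:1]1[C:5](=O)[O:6][CH2:7][CH:3]=[C:9]1c1ccccc1`. C1 carries a methyl group and a hydrogen, and it is bonded to the carbonyl carbon C5. C5 belongs to the ester group of the ring and is tied to the ring oxygen O6. O6 leads on to the methylene carbon C7, and C7 is bonded to C3. C3 is joined by the ring double bond to C9, which bears the phenyl group and is bonded back to C1. So the phenyl group and the methyl group stand on neighbouring ring carbons, and C1 sits right next to the carbonyl carbon.

Now take the whole step as drawn: `C[C@@H:1]1[C:5](=O)[O:6][CH2:7][CH:3]=[C:9]1c1ccccc1>>C/[CH:1]=[C:9](\c1ccccc1)[CH:3]=[CH2:7].O=[C:5]=[O:6]`.

The step drawn here, read from left to right, is a retro-hetero-Diels-Alder loss of carbon dioxide from a 3,6-dihydro-2-pyranone to a diene.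

Which bonds have to change? C1-C5 breaks and C7-O6 breaks, so the ring comes apart into two fragments. O6-C5 rises to a double bond, and C5 leaves with both oxygens as `O=C=O`. On the other fragment, C1-C9 rises to a double bond, C3-C7 rises to a double bond, and C9-C3 drops to a single bond. What remains is the diene `[CH2:7]=[CH:3]/[C:9](=[CH:1]/C)c1ccccc1`, with the phenyl group still on C9 and the methyl group still on C1.

What would you forecast from these drawings alone? Here is what a forecaster expected from the structures. The forecaster reasoned that electrons would move around the ring in one closed cycle, so it expected a single transition state with no intermediate. The forecaster judged C7-O6 to be the weaker of the two breaking bonds. It reasoned that carbon-carbon bonds would resist stretching more than the carbon-oxygen bond. The forecaster expected C7-O6 to be further broken at the transition state and C1-C5 to lag. For the height of the climb, the forecaster reasoned that two strong bonds would have to be loosened on the way to the top. The phenyl group on C9 should conjugate with the forming diene, and the methyl group on C1 should help too, so both were expected to trim the barrier somewhat. The forecaster assumed that the fragments would be stable, and it expected a reaction between roughly thermoneutral and mildly downhill. That should place the transition state near the middle of the path.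

Now walk along the path yourself. Two conventions come along with you. Energies are given in electronic energy at B3LYP-D3(BJ)/def2-SVP in the gas phase, unless something else is named, and a barrier is counted from the minimum at the reactant end of the path. By bond order is meant the Wiberg bond order in the IAO basis.

What should you watch? Keep your eye on the two breaking bonds, their lengths and their bond orders. 23% into the stretch of the path in which the bonds change, the electronic energy at B3LYP-D3(BJ)/def2-SVP in the gas phase stands at 25.9 kcal/mol above the minimum at the reactant end of the path; C1-C5 is 1.58 Å long (bond order 0.87), C7-O6 is 1.89 Å long (0.65).

Next, go to the top of the path. Where does the transition state lie? The transition state comes at 49% of the stretch of the path in which the bonds change. On its place along the path, the blind forecast that the transition state would be central holds: judged by how far the bond changes have come, the transition state is central.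

How high is that top? The calculation gives a 35.3 kcal/mol barrier in electronic energy above the minimum at the reactant end of the path at B3LYP-D3(BJ)/def2-SVP in the gas phase. Beside it stands a 41.5 kcal/mol barrier in electronic energy above the minimum at the reactant end of the path at ωB97M-V/def2-TZVP//B3LYP-D3(BJ)/def2-SVP in the gas phase. The blind forecast of 40.0 kcal/mol for the barrier in electronic energy above the minimum at the reactant end of the path at B3LYP-D3(BJ)/def2-SVP in the gas phase lies 4.7 kcal/mol over the calculated value.

Do the two bonds change together, or one after the other? C7-O6 is half changed at 37% of the stretch of the path in which the bonds change, and C1-C5 is half changed at 60% of that stretch. Turning to the sequence, the blind forecast that C7-O6 would change before C1-C5 along the path holds: along the path C1-C5 lags behind C7-O6.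

And how many stages does the path have? The forecast that the path would run in one stage holds: along the path the bonds change in one stage.

Past the top, look at the same two bonds once more. 76% into the stretch of the path in which the bonds change, the electronic energy at B3LYP-D3(BJ)/def2-SVP in the gas phase stands at 25.9 kcal/mol above the minimum at the reactant end of the path; C1-C5 is 2.08 Å long (bond order 0.25), C7-O6 is 2.40 Å long (0.06). Still, the point at 76% of that stretch is not the path's end: its energy stands 28.9 kcal/mol above the minimum at the product end of the path. The step closes with a reaction energy in electronic energy between the minima at the two ends of the path at B3LYP-D3(BJ)/def2-SVP in the gas phase that comes to -3.0 kcal/mol.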